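Start with the groups on the reacting atoms of this step: `COC(OC)[CH2:1][OH:6].C/[CH:4]=[N:9]/C>>COC(OC)[CH:1]=[O:6].C[CH2:4][NH:9]C`. The step drawn here, read from left to right, is an uncatalysed transfer of two hydrogens from an alcohol to an imine. What do you see at the reacting end of the alcohol, `COC([CH2:1][OH:6])OC`? C1 carries O6, which bears H6, and C1 also carries H1 and one further hydrogen. Next to C1 stands a carbon with two methoxy groups and one hydrogen. And the imine, `C/[CH:4]=[N:9]/C`? C4 carries a methyl group and one hydrogen and is double-bonded to N9, which carries a methyl group of its own. What do you find on the right-hand side? The alcohol has become an aldehyde, `COC([CH:1]=[O:6])OC`, and the imine has become an amine, `C[CH2:4][NH:9]C`. Which hydrogens change partners? H1 passes from C1 to C4, so H1-C1 breaks and H1-C4 forms. H6 passes from O6 to N9, so O6-H6 breaks and H6-N9 forms. What becomes of the two heavy-atom bonds between them? C1-O6 rises to a double bond, and C4-N9 drops to a single bond. Now look at N9 in the amine: you find H6, its methyl group and an ethyl group, whose methylene carbon is C4, bearing H1. By reaction energy is meant the difference between the separate, relaxed molecules of the two sides; one set of geometries, optimised at B3LYP-D3(BJ)/def2-SVP, serves both levels; electronic energies in the gas phase are used throughout. The reaction energy of this step is 1.4 kcal/mol at B3LYP-D3(BJ)/def2-SVP, 2.4 kcal/mol at ωB97M-V/def2-TZVP; the shift is +1.0 kcal/mol. In this class, with 168 steps counted, the shift has a median of +1.7 kcal/mol, eight of ten from +0.2 kcal/mol to +2.8 kcal/mol; this step, one of those counted, lies inside that span. On a further step of the class, the estimate of the reaction energy at ωB97M-V/def2-TZVP is the value at B3LYP-D3(BJ)/def2-SVP plus 1.7 kcal/mol, with a margin of 1.5 kcal/mol, as far as that span reaches from the median; the margin tells how well the one level can stand in for the other in this class, not how accurate either is. This step by the rule: 1.4 kcal/mol plus 1.7 kcal/mol comes to 3.1 kcal/mol; the calculation at ωB97M-V/def2-TZVP has 2.4 kcal/mol; the difference, 0.7 kcal/mol, is inside the margin.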